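Two five-membered rings, each holding one nitrogen, share a carbon-carbon bond in `[CH2:6]1[CH2:8][CH2:5][C@H:3]([N:7]2C[C@H]3N(C(C)=O)CC[C@H]3C2)[CH2:4][C@@H:2]1[NH:1]C(c1[nH]c2c(C)ccc(F)c2c1)=O`. One of these nitrogens carries an acetyl group; the other, N7, is bonded to C3 of a cyclohexane ring. A third nitrogen, N1, sits on C2 of that ring and belongs to an amide whose carbonyl carbon is bonded to an indole, a benzene ring fused to a five-membered ring with its own nitrogen-hydrogen group. The benzene part bears a fluorine and a methyl group.

No bond forms or breaks: this is a cyclohexane ring moving out of its chair. The atoms that move are C3, C5, C8, C6, C2 and C4, taken in ring order. C3 and C2 are the substituted ring atoms, and C4 lies between them, bonded to both; C5, C6 and C8 bear hydrogens alone. The fused pair of rings hangs from C3 and the indole amide from C2, and both ride along as the ring folds. Both energies and geometries were computed with a neural network potential named OrbMol v2.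

The drawing leaves several questions open. In which chair do the two nitrogens start? Which shape does the ring reach at the end of the step? Does the pucker at the saddle point resemble that of the chair or that of the twist-boat? What does the climb cost?

The chair is the one in which N7 on C3 is equatorial and N1 on C2 is equatorial. A chair lies at the start and a twist-boat at the end. The labels C3 and C2 mark the atoms to follow through the step. The potential imitates ωB97M-V/def2-TZVPD. The total pucker of the ring reads 0.60 Å at the saddle, against 0.57 Å in the chair and 0.80 Å in the twist-boat.

The scale is gas-phase electronic energy, from the starting minimum. The step crosses a barrier of 10.7 kcal/mol. The barrier rests on one initial conformer. The step ends 5.7 kcal/mol above its start. The twist-boat is held by 5.0 kcal/mol for the reverse step. This is the first leg of a ring inversion; the way on to the other chair was not computed.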